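For `C[C@H:5]1[CH:1]=[C:2](c2ccco2)[CH2:6][C:3](=O)[O:9]1>>C/[CH:5]=[CH:1]\[C:2](c1ccco1)=[CH2:6].O=[C:3]=[O:9]`, which bonds have to be broken and made, and how high is the barrier of the step?

As drawn, from left to right, this step is a retro-hetero-Diels-Alder loss of carbon dioxide from a 3,6-dihydro-2-pyranone to a diene.

C6-C3 and C5-O9 are the two bonds that break. No atoms that were apart in the reactant become bonded. The reactant `C[C@H:5]1[CH:1]=[C:2](c2ccco2)[CH2:6][C:3](=O)[O:9]1` is a six-membered ring of O9, C3, C6, C2, C1 and C5. C3 carries a carbonyl oxygen outside the ring and a single bond to O9. This is the ester group of the ring. C6 is a methylene carbon between C3 and C2. C2 carries a furan ring, bound through the furan carbon next to the furan oxygen, and is double-bonded to C1, which bears one hydrogen. C5 bears a methyl group and one hydrogen, is bound to C1 and O9, and is a stereocentre as drawn. The furan ring has no bond on the list of changes.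

C6-C2 rises to a double bond, C2-C1 drops to a single bond, and C1-C5 rises to a double bond. O9-C3 rises to a double bond, and C3 departs with its two oxygens as carbon dioxide, `O=C=O`. The other product, `[CH2:6]=[C:2](/[CH:1]=[CH:5]\C)c1ccco1`, is an open-chain diene: C6 is now a terminal methylene, and C5 is no longer a stereocentre. Its new C1-C5 double bond is drawn cis, with the methyl group and C2 on the same side.

On geometries from B3LYP-D3(BJ)/def2-SVP throughout: electronic energies in the gas phase, with barriers from the reactant at its lowest located minimum. At M06-2X/def2-TZVP this step's barrier is 49.1 kcal/mol, at ωB97M-V/def2-TZVP 48.0 kcal/mol: a move by -1.1 kcal/mol. Among the 476 steps of its class computed alike the median move is -1.4 kcal/mol; between -1.8 kcal/mol and -0.9 kcal/mol lie eight of ten: this step lies inside that span. Add the class's median to a barrier at M06-2X/def2-TZVP: in eight of ten or more of these steps the sum lay within 0.5 kcal/mol of the barrier at ωB97M-V/def2-TZVP; on a next step of the class allow for as much. Tried on this step: 47.7 kcal/mol expected, 48.0 kcal/mol found at ωB97M-V/def2-TZVP: off by 0.3 kcal/mol, inside the allowance.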